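`C[C:7]1=[C:9](F)[CH2:2][S:4](=O)(=O)[CH2:5]1`

The bonds that have to be made and broken among C2, C5, C7, C9 and S4 are those of `C[C:7]1=[C:9](F)[CH2:2][S:4](=O)(=O)[CH2:5]1>>C[C:7]([C:9](F)=[CH2:2])=[CH2:5].O=[S:4]=O`. The step drawn here, read from left to right, is a cheletropic loss of sulfur dioxide from a 3-sulfolene to a diene.

The reactant `C[C:7]1=[C:9](F)[CH2:2][S:4](=O)(=O)[CH2:5]1` is a five-membered ring of C7, C9, C2, S4 and C5. Its one carbon-carbon double bond is C9-C7, and both of these ring carbons carry a substituent: C7 bears a methyl group and C9 bears a fluorine atom. C2 and C5 are methylene carbons. Each is joined to S4 on one side and to an alkene carbon on the other, C2 to C9 and C5 to C7. S4 carries two oxygen atoms, each doubly bonded, and has the two ring carbons as its remaining neighbours. The two halves of the ring differ as drawn: the path from S4 through C2 reaches the fluorine-bearing carbon, and the path from S4 through C5 reaches the methyl-bearing carbon.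

Two bonds break, C2-S4 and C5-S4, and S4 departs with its two oxygen atoms as sulfur dioxide, `O=S=O`. No bond forms between atoms that were unbonded in the reactant. Within the carbon framework, C2-C9 rises to a double bond, C7-C5 rises to a double bond, and C9-C7 drops to a single bond. The product `[CH2:5]=[C:7](C)[C:9](=[CH2:2])F` is an open chain in which C2 and C5 are now terminal methylene ends, each doubly bonded to the carbon that bears the fluorine atom or the methyl group.

On geometries from B3LYP-D3(BJ)/def2-SVP throughout: electronic energies in the gas phase, with barriers from the reactant at its lowest located minimum. +1.9 kcal/mol: by so much this step's barrier moves from M06-2X/def2-TZVP, 32.0 kcal/mol, to ωB97M-V/def2-TZVP, 33.9 kcal/mol. Over 477 steps of the class, computed alike, that change has a median of +2.1 kcal/mol; its middle eight tenths run from +1.7 kcal/mol to +2.7 kcal/mol: this step lies inside that span. For a next step of this class computed alike: add the class's median to the barrier at M06-2X/def2-TZVP and allow for 0.6 kcal/mol: so near the sum came to the barrier at ωB97M-V/def2-TZVP in eight of ten or more of these steps. This step's own sum, 34.1 kcal/mol, misses its barrier at ωB97M-V/def2-TZVP by 0.2 kcal/mol: within the allowance.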